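A: Start with what the forecaster could see: the drawn structures, the list of bonds that change, and the method to be used. It saw no computed energy and no computed geometry.

B: Then give me the structures.

A: The reactant is `[H]/N=[CH:8]\[C:9](N)=[C:4](\O)[O:3]C`. C8 is the imine carbon and is joined to C9, which bears an amino group. C9 is double-bonded to C4, and C4 carries a hydroxy group and the methoxy oxygen O3. The products are `[H]/N=[CH:8]\[O:3]C` and `N[C:9]#[C:4]O`.

B: So the methoxy group ends up on the imine carbon.

A: Yes. C8-O3 forms, C9-C8 breaks, C4-O3 breaks. The reacting atoms C4, O3, C8 and C9 make a ring of four atoms at the transition state.

B: How did the forecaster argue toward a barrier?

A: The forecaster reasoned that a four-centre shift of oxygen would be costly by its geometry and its electronic demands. It thought the alkoxide-type oxygen would be a poor leaving group from C4. The forecaster judged that the alkyne with two heteroatom substituents would be much less stable than the conjugated reactant, so it expected a strongly endothermic step.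

B: And the position of the transition state?

A: The forecaster inferred that a strongly endothermic step should have a late transition state. The forecaster pictured C8-O3 as already fairly short there, and it pictured C9-C8 as well stretched but not yet severed.

B: Now the calculation. Geometry before energy, please. What is the new bond doing at the saddle point?

A: The optimised saddle point has C8-O3 at 1.57 Å at the transition state, against C8-O3 at 1.34 Å at the product end of the path. On that distance, the blind forecast of 1.85 Å for C8-O3 at the transition state came out 0.28 Å too long.

B: And the carbon-carbon bond that has to go?

A: It starts with C9-C8 at 1.48 Å at the reactant end of the path, and the saddle point has C9-C8 at 1.62 Å at the transition state. The forecast of 2.05 Å for C9-C8 came out 0.43 Å too long.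

B: What about the third bond, from C4 to the methoxy oxygen?

A: The computed path goes from C4-O3 at 1.36 Å at the reactant end of the path to C4-O3 at 2.03 Å at the transition state.

B: Lengths alone do not tell me how far each bond has come. Do you have bond orders?

A: A word on definitions: by bond order is meant the Wiberg bond order in the IAO basis, by charge the IAO charge, at B3LYP-D3(BJ)/def2-SVP. With that, C8-O3 has covered 62% of the way to its product bond order at the transition state, and C9-C8 has covered 30% of the way to its product bond order.

B: And C4-O3?

A: C4-O3 has covered 72% of the way to its product bond order. As a comparison, the bond order of C4-O3 at the transition state, 0.28, is smaller than that of C9-C8, 0.74.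

B: Does that show in the sequence along the path as well?

A: Along the path C8-O3 changes before C9-C8, and along the path C4-O3 changes before C9-C8. Still, along the path the bonds change in one stage.

B: Where does the saddle point stand overall?

A: On average the three forming and breaking bonds stand at 55% of their change in bond order at the transition state. Regarding its position, the blind forecast that the transition state would be late does not hold: this is a central transition state.

B: Then the energies. How are they counted?

A: By this convention: barriers are counted from the minimum at the reactant end of the path; unless something else is named they are given in electronic energy, in the gas phase, at ωB97M-V/def2-TZVP//B3LYP-D3(BJ)/def2-SVP.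

B: What separates the two ends of the path?

A: The calculation finds a reaction energy of 41.5 kcal/mol in electronic energy between the minima at the two ends of the path at ωB97M-V/def2-TZVP//B3LYP-D3(BJ)/def2-SVP in the gas phase.

B: And how high is the climb to the four-membered ring?

A: It comes out as a 92.1 kcal/mol barrier in electronic energy above the minimum at the reactant end of the path at ωB97M-V/def2-TZVP//B3LYP-D3(BJ)/def2-SVP in the gas phase. The blind forecast of 55.0 kcal/mol for the barrier in electronic energy above the minimum at the reactant end of the path at ωB97M-V/def2-TZVP//B3LYP-D3(BJ)/def2-SVP in the gas phase came out 37.1 kcal/mol too low.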